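`C/[N:3]=[CH:4]\[C:8](C)(O)[OH:9]`

Which bonds have to be made and which broken among C8-N3, C4-O9, C8-O9 and C4-N3 in `C/[N:3]=[CH:4]\[C:8](C)(O)[OH:9]>>C[N:3]1[C@H:4]([OH:9])[C@@:8]1(C)O`? The class of this step gathers steps that start from one molecule, drawn from a public data set and recomputed alike, in each of which, as here, a carbon-nitrogen bond forms, a carbon-oxygen bond forms, a carbon-oxygen bond breaks and a carbon-nitrogen double bond becomes a single bond. Membership goes by the changing bonds and by which of them share an atom, not by what else the molecule bears; the largest member has 9 non-hydrogen atoms.

What is the starting molecule? It is an open-chain imine. N3 carries a methyl group and is doubly bonded to C4. C4 carries one hydrogen and a single bond to C8. C8 carries a methyl group and two hydroxyl groups, and O9 belongs to one of these.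

Which partners change? O9 is bonded to C8 in the reactant and to C4 in the product, and N3 gains C8 as a new neighbour. C8-O9 breaks, C4-O9 forms, C8-N3 forms, and C4-N3 drops to a single bond.

What is new in the product? The new feature is a three-membered ring of N3, C4 and C8, an aziridine. C4 now bears a hydroxyl group through O9, C8 keeps a single hydroxyl group, and N3 has three single bonds. C4 and C8 are stereocentres with configurations as drawn.

The geometries come from B3LYP-D3(BJ)/def2-SVP; the barriers, electronic energies in the gas phase, count from the minimum at the reactant end of the path.

At B3LYP/def2-SVP this step's barrier is 72.0 kcal/mol, at B3LYP-D3(BJ)/def2-SVP 71.9 kcal/mol: a move by -0.1 kcal/mol.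

In its class, 74 steps computed alike, the same change comes to -0.4 kcal/mol in the median and to between -1.6 kcal/mol and +0.2 kcal/mol in eight of ten: this step lies inside that span.

In the median the class hardly moves, by -0.4 kcal/mol: what matters is the allowance; the barrier at B3LYP-D3(BJ)/def2-SVP of a next step computed alike is estimated by its barrier at B3LYP/def2-SVP with the class's median added, give or take 1.2 kcal/mol: it held in eight of ten or more of these steps.

If nothing is added, this step's barrier at B3LYP/def2-SVP is 0.1 kcal/mol off the one at B3LYP-D3(BJ)/def2-SVP; the class's median added gives a sum of 71.6 kcal/mol, 0.3 kcal/mol away: within the allowance; here the barrier at B3LYP/def2-SVP taken as it is lies nearer than the sum.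

This step belongs to the 74 steps counted.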